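`O=C1N[CH2:9][CH2:5][NH:8]1`

What sits at the reacting atoms: C9 and C5 are neighbouring methylene carbons in a saturated ring, C9 carries a ring nitrogen with its own hydrogen, C5 carries N8, which also bears a hydrogen, and both nitrogens sit on the same carbonyl carbon. The step as drawn is `O=C1N[CH2:9][CH2:5][NH:8]1>>O=C(N[CH3:9])[NH+:8]=[CH-:5]`. In this step a carbon-hydrogen bond forms, a carbon-carbon bond breaks, a carbon-hydrogen bond breaks and a carbon-nitrogen single bond becomes a double bond; the steps of its class, steps that start from one molecule, taken from two public data sets and computed anew, all share this pattern of bonds between the same elements. For the class it counts which bonds change and which of them share an atom, nothing else in the molecule; no member has more than 10 non-hydrogen atoms. The reactant is a neutral cyclic urea with a five-membered ring. H5 starts as one of the two hydrogens on C5 and ends on C9, the carbon directly bonded to C5 in the reactant: C5-H5 breaks and C9-H5 forms. C9-C5 breaks in the same step, and that opens the ring. The product `[CH-:5]=[NH+:8]C(=O)N[CH3:9]` is an open chain. C9 is now a methyl group on the nitrogen that held it in the ring. C5 has one hydrogen left, bears a formal negative charge and is bonded only to N8. C5-N8 rises to a double bond, and N8 bears a formal positive charge next to its hydrogen, which leaves the product neutral overall as drawn. Gas phase, electronic energies, barriers from the minimum at the reactant end of the path; the geometries come from B3LYP-D3(BJ)/def2-SVP. The barrier of this step: 87.2 kcal/mol at B3LYP-D3(BJ)/def2-SVP; 90.1 kcal/mol at ωB97M-V/def2-TZVP; the move, +2.9 kcal/mol. That move has a median of +5.3 kcal/mol in its class (94 steps computed alike) and runs from +0.8 kcal/mol to +9.3 kcal/mol in eight of ten: this step lies inside that span. For a next step computed alike expect the barrier at ωB97M-V/def2-TZVP within 4.5 kcal/mol of its barrier at B3LYP-D3(BJ)/def2-SVP plus the class's median: it held in eight of ten or more of these steps. With nothing added this step's barrier at B3LYP-D3(BJ)/def2-SVP lies 2.9 kcal/mol from the one at ωB97M-V/def2-TZVP; the class's median brings it to 92.5 kcal/mol, which is 2.4 kcal/mol off: within the allowance. The 94 steps counted include this step.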